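`CC(=O)[C:3]#[N+:1][N-:9]C.[CH:2]#[CH:6]`

Question: which bonds does this step make, and where does it stand in its class?

An acetyl group sits on C3 of the nitrile imine `CC(=O)[C:3]#[N+:1][N-:9]C`, and a methyl group sits on N9, at the other end of the chain of C3, N1 and N9. C2 and C6 of the partner, ethyne `[CH:2]#[CH:6]`, each carry one hydrogen. The product is `CC(=O)[c:3]1[n:1][n:9](C)[cH:6][cH:2]1`. The step drawn here, read from left to right, is a 1,3-dipolar cycloaddition of a nitrile imine to an alkyne.

In the nitrile imine, N1 bears the formal positive charge and N9 the formal negative charge, and C3-N1 is drawn as a triple bond, as is C2-C6 in ethyne. On the product side, C3-C2 is a new bond, joining the acetyl-bearing carbon to one ethyne carbon, and N9-C6 is a new bond, joining the methyl-bearing nitrogen to the other. These two bonds close a pyrazole, a ring of five atoms. The product is drawn free of formal charges, and C3-N1 and C2-C6 stand in it as ring bonds in place of the triple bonds.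

A reaction energy is the difference between the separate, relaxed molecules of the two sides; the energies are electronic, in the gas phase; both levels are run on one set of geometries, from B3LYP-D3(BJ)/def2-SVP. The reaction energy of this step is -110.8 kcal/mol at B3LYP/def2-SVP, -115.9 kcal/mol at B3LYP-D3(BJ)/def2-SVP; that is a shift of -5.1 kcal/mol. For this class (384 counted steps), the shift has a median of -7.7 kcal/mol, eight of ten from -9.7 kcal/mol to -5.3 kcal/mol; this step, one of those counted, lies over that span. Given a further step of the class, the class's rule gives its reaction energy at B3LYP-D3(BJ)/def2-SVP as the one at B3LYP/def2-SVP less 7.7 kcal/mol; the margin is 2.4 kcal/mol (how far the span above reaches from its median); such a margin covers the move from one level to the other and says nothing of the error left at the second. For this step the rule yields -110.8 kcal/mol less 7.7 kcal/mol, that is -118.5 kcal/mol, where B3LYP-D3(BJ)/def2-SVP gives -115.9 kcal/mol, a gap of 2.6 kcal/mol, outside the margin.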